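Two groups sit on the benzene ring in `FC(F)(F)c1ccc[c:8]([N+:7]#[C-:4])c1>>FC(F)(F)c1ccc[c:8]([C:4]#[N:7])c1`: an isocyano group on C8, attached through N7, and a trifluoromethyl group on a ring carbon with one ring carbon between it and C8. The step drawn here, read from left to right, is a rearrangement of an isocyanide to a nitrile.

The reacting atoms are three: the ring carbon C8, the nitrogen N7 and the terminal carbon C4. In the reactant, N7 stands between C8 and C4. It is joined to C8 by a single bond and to C4 by a triple bond, and it carries the formal positive charge. C4 carries the formal negative charge and has N7 as its one neighbour. The ring has six carbons, and four of them bear hydrogen; the other two are C8 and the carbon that holds the trifluoromethyl group. Both ring neighbours of C8 bear hydrogen, so no substituent stands directly beside the reacting centre. The three fluorine atoms sit on the trifluoromethyl carbon, which lies outside the set of reacting atoms.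

Two bonds change: C8-C4 forms and C8-N7 breaks. N7 and C4 are joined by a triple bond on both sides of the arrow, so this unit of two atoms stays intact and changes only the atom through which it is tied to the ring. In the product, `[N:7]#[C:4][c:8]1cccc(C(F)(F)F)c1`, C8 bears C4 through the new bond, N7 is the terminal atom, and neither atom carries a formal charge.

On geometries from B3LYP-D3(BJ)/def2-SVP throughout: electronic energies in the gas phase, with barriers from the reactant at its lowest located minimum. +0.2 kcal/mol: by so much this step's barrier moves from B3LYP/def2-SVP, 42.1 kcal/mol, to B3LYP-D3(BJ)/def2-SVP, 42.3 kcal/mol. Of its class 192 steps are computed alike: for them that move has a median of +0.2 kcal/mol, and eight of ten lie between -0.1 kcal/mol and +0.4 kcal/mol: this step lies inside that span. A small median move, +0.2 kcal/mol: on a next step of this class computed alike allow for 0.3 kcal/mol around the barrier at B3LYP/def2-SVP with the median added: so near the sum came to the barrier at B3LYP-D3(BJ)/def2-SVP in eight of ten or more of these steps. On this step itself 42.1 kcal/mol with the median added gives 42.3 kcal/mol, 0.0 kcal/mol from the 42.3 kcal/mol at B3LYP-D3(BJ)/def2-SVP: within that allowance.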